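`C[CH:1]([O:7]O)[C:3](C)(C)[OH:8]`

On C1 in `C[CH:1]([O:7]O)[C:3](C)(C)[OH:8]>>C[CH:1]([OH:8])[C:3](C)(C)[O:7]O` sit a hydroperoxy group, a methyl group and one hydrogen; on the neighbouring C3 sit a hydroxy group and two methyl groups. The class of this step gathers steps that start from one molecule, drawn from two public data sets and recomputed alike, in each of which, as here, two carbon-oxygen bonds form and two carbon-oxygen bonds break. The sorting looks at the changing bonds and at which of them share an atom, at nothing beyond in the molecule; the members hold up to 9 non-hydrogen atoms. The reactant `C[CH:1]([O:7]O)[C:3](C)(C)[OH:8]` is an open-chain tertiary alcohol with five carbon atoms, and it carries its hydroperoxy group on the carbon next to the carbinol carbon. O7 is the oxygen of that group attached directly to C1, while the outer, unlabelled oxygen bears the hydrogen of the group. O8 is the hydroxy oxygen on C3. The step exchanges these two oxygen groups between the adjacent carbon atoms. C1-O7 breaks and C3-O8 breaks, while C3-O7 forms and C1-O8 forms. At the saddle point, C1, C3, O7 and O8 make up a ring of four atoms. The product `C[CH:1]([OH:8])[C:3](C)(C)[O:7]O` is a constitutional isomer of the reactant and a secondary alcohol: C1 now bears the hydroxy group through O8, and C3 now bears the hydroperoxy group through O7. Geometries from B3LYP-D3(BJ)/def2-SVP; on them electronic energies in the gas phase, barriers from the minimum at the reactant end of the path. +4.0 kcal/mol: by so much this step's barrier moves from B3LYP-D3(BJ)/def2-SVP, 75.6 kcal/mol, to ωB97M-V/def2-TZVP, 79.6 kcal/mol. Of its class 127 steps are computed alike: for them that move has a median of +3.4 kcal/mol, and eight of ten lie between +0.9 kcal/mol and +5.3 kcal/mol: this step lies inside that span. What carries over to a next step computed alike is the barrier at B3LYP-D3(BJ)/def2-SVP plus the class's median, with an allowance of 2.5 kcal/mol, as an estimate of the barrier at ωB97M-V/def2-TZVP: in the class itself that held for eight of ten or more of the steps. With nothing added this step's barriers at B3LYP-D3(BJ)/def2-SVP and at ωB97M-V/def2-TZVP lie 4.0 kcal/mol apart; once the median is added the distance is 0.6 kcal/mol (the sum: 79.0 kcal/mol): within the allowance. This step belongs to the 127 steps counted.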